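`[H]/N=[C:2]1/[C:1](C)=[C:6](N)[CH:4]1C`

Which bonds have to be made and broken among C1, C2, C4 and C6 in `[H]/N=[C:2]1/[C:1](C)=[C:6](N)[CH:4]1C>>C[C:1](/[C:6](N)=[CH:4]/C)=[C:2]=N`? In this step, as in every member of its class, a carbon-carbon bond breaks, two carbon-carbon single bonds become double bonds and a carbon-carbon double bond becomes a single bond; the members are steps that start from one molecule, all from a public data set and recomputed here. For the class it counts which bonds change and which of them share an atom, nothing else in the molecule; no member has more than 10 non-hydrogen atoms. What do you have in front of you? The reactant is a ring of four carbons in the order C1, C2, C4, C6, with a double bond between C1 and C6. C1 carries a methyl group. C6 carries an amino group. C4 carries a methyl group and one hydrogen. And C2? It carries an imine nitrogen outside the ring, double-bonded to C2 and bearing one hydrogen. What happens to these bonds? C4-C2 breaks and the ring opens. C4-C6 rises to a double bond, C6-C1 drops to a single bond, and C2-C1 rises to a double bond. What do the reacting atoms form at the saddle point? There C1, C2, C4 and C6 form a ring of four atoms. And what is new in the product? You now have an open chain with no ring. C2 stands between two double bonds, to C1 and to the nitrogen, and C1 bears the methyl group and a single bond to C6. C6 and C4 share the new double bond, with the amino group on C6 and the methyl group and hydrogen on C4. One level throughout, B3LYP-D3(BJ)/def2-SVP, geometries and harmonic frequencies included; 298.15 K, an ideal gas at 1 atm; in this class one molecule passes through the saddle point; each barrier is taken from the minimum at the reactant end of the path. To reach a free energy of activation the electronic barrier is corrected for zero-point energy, for thermal enthalpy and, through minus the temperature times its change, for entropy. This step has an electronic barrier of 30.4 kcal/mol; in free energy it stands at 27.5 kcal/mol: a correction of -2.9 kcal/mol. One molecule keeps its translation and nearly all its rotation: the entropy term alone comes to -0.8 kcal/mol. In the 35 steps counted for this class the median correction is -1.6 kcal/mol, four in five from -2.6 kcal/mol to -1.0 kcal/mol; this step's correction lies under that range. An estimate for a further step of the class: its electronic barrier with 1.6 kcal/mol taken off, give or take 1.0 kcal/mol; at least four counted steps in five bear that out. Checked on this step itself: 28.8 kcal/mol from the rule, 27.5 kcal/mol from the calculation, a distance of 1.3 kcal/mol, outside the margin.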